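Start with the drawn acyl azide, `COC(OC)[C@H:2](C)[C:7](=O)[N:8]=[N+:6]=[N-:1]`. The carbonyl carbon C7 carries three things: its oxygen, the stereocentre C2, and the nitrogen N8 that begins the azide chain. C2 in turn holds a methyl group, a hydrogen and the carbon of a dimethyl acetal. Beyond N8 come N6, drawn with a positive charge, and the terminal N1, drawn with a negative charge.

The products are the isocyanate `COC(OC)[C@H:2](C)[N:8]=[C:7]=O` and dinitrogen `[N:6]#[N:1]`. Reading one side against the other shows what has to happen. N8-N6 breaks, which sets N6 and N1 free as dinitrogen. C2-C7 breaks and C2-N8 forms, so the carbon group moves from the carbonyl carbon to the neighbouring nitrogen. C7-N8 rises to a double bond, and N6-N1 to a triple bond. The acetal and the methyl group ride along on C2 and keep all their drawn bonds. The whole change is `COC(OC)[C@H:2](C)[C:7](=O)[N:8]=[N+:6]=[N-:1]>>COC(OC)[C@H:2](C)[N:8]=[C:7]=O.[N:6]#[N:1]`.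

The saddle point for this step, and the minima on both sides of it, were optimised at B3LYP-D3(BJ)/def2-SVP; the other levels are single points on those structures. A chemist who finds a barrier quoted for such a rearrangement has two things to ask. How far does the number depend on the level that stands behind it? And how high is the barrier at each level?

One convention is needed for the energies: the level is B3LYP-D3(BJ)/def2-SVP in the gas phase and the energies are given in electronic energy, unless something else is named; a barrier is counted from the reactant at its lowest located minimum.

The shifts come ahead of the barriers, beginning with the level that shares its name up to the basis set with the geometry's own. In the calculation, set against B3LYP-D3(BJ)/def2-SVP, B3LYP-D3(BJ)/def2-TZVP//B3LYP-D3(BJ)/def2-SVP lowers the barrier, counted from the reactant at its lowest located minimum, by 5.4 kcal/mol, both in electronic energy in the gas phase. For the remaining level, set against B3LYP-D3(BJ)/def2-SVP, ωB97M-V/def2-TZVP//B3LYP-D3(BJ)/def2-SVP lowers the barrier, counted from the reactant at its lowest located minimum, by 7.9 kcal/mol, both in electronic energy in the gas phase.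

Now the barriers themselves, in the same order of levels: keeping the structures of the saddle point and of the minima on both sides as B3LYP-D3(BJ)/def2-SVP gave them, the barrier in electronic energy above the reactant at its lowest located minimum in the gas phase is 34.7 kcal/mol at B3LYP-D3(BJ)/def2-SVP, 29.3 kcal/mol at B3LYP-D3(BJ)/def2-TZVP and 26.8 kcal/mol at ωB97M-V/def2-TZVP.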